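`c1ccc(-[c:7]2nc[cH:1][n:4][n:3]2)cc1.c1csc([C:6]#[CH:8])c1`

Two bonds to make, C7-C6 and C1-C8, and two to break, C7-N3 and N4-C1, stand in this reaction: `c1ccc(-[c:7]2nc[cH:1][n:4][n:3]2)cc1.c1csc([C:6]#[CH:8])c1>>c1ccc(-[c:7]2nc[cH:1][cH:8][c:6]2-c2cccs2)cc1.[N:4]#[N:3]`.

The step drawn here, read from left to right, is a Diels-Alder reaction of a triazine or pyridazine with an alkyne in which dinitrogen leaves in the same kinetic step. From the saddle point the path followed at this level leads down to the aromatic ring and dinitrogen and passes the bicyclic adduct's geometry without stopping at a minimum.

What is the molecule on the left? `c1ccc(-[c:7]2nc[cH:1][n:4][n:3]2)cc1` is a triazine with a phenyl group, a six-membered ring with three nitrogens. Its labelled atoms run in a chain: C7 is bonded to N3, N3 to N4, and N4 to C1. An unlabelled nitrogen on C7 and an unlabelled carbon on C1 complete the ring. C7 carries the phenyl group and C1 carries a hydrogen.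

What does its partner bring? `[CH:8]#[C:6]c1cccs1` is a thiophene with an ethynyl group. C6 and C8 are joined by the triple bond. C6 carries the thiophene ring, attached at the ring carbon next to sulfur, and C8 is the alkyne's end, carrying a hydrogen.

Which atoms do the new bonds join? C7-C6 links the carbon with the phenyl group to the carbon with the thiophene ring. C1-C8 links two carbons that each carry a hydrogen.

What stands on the right? `c1ccc(-[c:7]2nc[cH:1][cH:8][c:6]2-c2cccs2)cc1` is a pyridine with a single ring nitrogen, the unlabelled one, still bonded to C7. C6 and C8 take the place of N3 and N4 in the ring, and the phenyl group and the thiophene ring stand on neighbouring ring carbons. The second product, `[N:4]#[N:3]`, is dinitrogen, made of N3 and N4.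

The energies are electronic, in the gas phase; one set of geometries, optimised at B3LYP-D3(BJ)/def2-SVP, serves both levels; each reaction energy is taken between the separate, relaxed molecules of the two sides. From M06-2X/def2-TZVP to ωB97M-V/def2-TZVP this step's reaction energy goes from -94.8 kcal/mol to -97.0 kcal/mol, a shift of -2.2 kcal/mol. For this class (156 counted steps), the shift has a median of -1.3 kcal/mol, eight of ten from -2.0 kcal/mol to -0.8 kcal/mol; among those counted, this step lies under that span. With a further step of this class in hand, its reaction energy at M06-2X/def2-TZVP less 1.3 kcal/mol stands for the one at ωB97M-V/def2-TZVP, usually to within 0.7 kcal/mol, as far as that span reaches from the median; the margin tells how well the one level can stand in for the other in this class, not how accurate either is. On this step: -94.8 kcal/mol less 1.3 kcal/mol gives -96.1 kcal/mol, against -97.0 kcal/mol at ωB97M-V/def2-TZVP; the difference, 0.9 kcal/mol, is outside the margin.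

How often such an estimate holds was counted on some computed cases of the class; for further cases it may hold less often.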